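`CC/[CH:2]=[N+:1](/C)[O-:3].N#CC[C:8]#[CH:9]>>CC[C@@H:2]1[N:1](C)[O:3][C:8](CC#N)=[CH:9]1`

`C=C/[CH:2]=[N+:1](/C)[O-:3].N#CC[C:8]#[CH:9]>>C=C[C@H:2]1[N:1](C)[O:3][C:8](CC#N)=[CH:9]1`

Read from left to right, both reactions drawn here are of one class: each is a 1,3-dipolar cycloaddition of a nitrone to an alkyne.

Same in both: the alkyne partner, `[CH:9]#[C:8]CC#N`, a terminal alkyne with C8 triple-bonded to C9. C9 carries a hydrogen, and C8 carries a cyanomethyl group. The nitrone core is shared too: C2 is double-bonded to N1, and N1 holds a methyl group and O3, with a formal plus charge on N1 and a formal minus charge on O3. C2 has one hydrogen and one further group. Note for later: two bonds form in each reaction, C2-C9 and O3-C8. Nothing is drawn as breaking outright. C2-N1 drops to a single bond, and C9-C8 is triple on the left of the arrow and double on the right. The one group that changes stands on C2: an ethyl group in the ethyl member, a vinyl group in the vinyl member. That puts it directly on an atom that gains a bond, at the carbon end of the new C2-C9 link. Each product is a neutral five-membered ring running C2, N1, O3, C8, C9 and back to C2. In it, C2 is a stereocentre, and the vinyl member's product still has the double bond of its vinyl group.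

The numbers compared are barriers at B3LYP-D3(BJ)/def2-SVP in the gas phase; two barriers that lie 1.0 kcal/mol or less apart count as too close to call; both kinds of energy are computed on one set of geometries, optimised at B3LYP-D3(BJ)/def2-SVP, with the harmonic frequencies from there; the zero of both barriers is the separated molecules; a free energy here means 298.15 K and an ideal gas at 1 atm for every molecule; at the saddle point the two molecules move as one: of two molecules' translation and rotation only one molecule's is left, and the free energy counts that loss where the electronic energy does not.

The ethyl member's barrier stands at 5.9 kcal/mol and the vinyl member's at 7.8 kcal/mol in electronic energy: the two lie 1.9 kcal/mol apart, and the ethyl member has the lower barrier.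

For the ethyl member the barrier in free energy is 19.1 kcal/mol, for the vinyl member it is 21.4 kcal/mol: the two lie 2.3 kcal/mol apart, and the ethyl member has the lower barrier.

The barriers move by +13.2 kcal/mol for the ethyl member and by +13.6 kcal/mol for the vinyl member between electronic energy and free energy; the gap, the vinyl member's barrier less the ethyl member's, goes from +1.9 kcal/mol to +2.3 kcal/mol: a move of 0.4 kcal/mol.

Taking the counted pairs of the class together, 332 pairs of 337 reactions, a barrier's move has a median size of 13.5 kcal/mol, a gap's move one of 0.4 kcal/mol, and eight of ten gaps move by no more than 0.9 kcal/mol; counted over the 222 pairs whose gap is called in electronic energy: the same order in free energy in 196, the other order in none, too close to call in 26; this pair is one of those counted.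

With a further pair of the class in view, the gap in electronic energy carries over to free energy as it is, within 0.9 kcal/mol in eight cases of ten; a single barrier is another matter: its median move, 13.5 kcal/mol, is at least twice the gap's, 0.4 kcal/mol; none of these numbers says how accurate the harmonic treatment is.

This pair's gap moves by 0.4 kcal/mol, within the allowance of 0.9 kcal/mol; the ethyl member has the lower barrier in electronic energy and in free energy alike: the order holds.

How often such an estimate holds was counted on some computed cases of the class; for further cases it may hold less often.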